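`O=[C:7]1[CH2:5][CH2:8][N:2]1c1ccc(C(F)(F)F)cc1`

Which bonds have to be made and broken among C5, C7, C8 and N2? You read them off `O=[C:7]1[CH2:5][CH2:8][N:2]1c1ccc(C(F)(F)F)cc1>>O=[C:7]=[N:2]c1ccc(C(F)(F)F)cc1.[CH2:5]=[CH2:8]`. As drawn, from left to right, this step is a [2+2] cycloreversion of a beta-lactam to an alkene and an isocyanate.

Start on the left: what is this molecule? It is a four-membered ring of N2, C7, C5 and C8. In that ring, N2 is bonded to C7 and to C8, and C5 is bonded to C7 and to C8. C7 carries the carbonyl oxygen, a double bond that stands unchanged on both sides of the reaction. C5 and C8 are methylene carbons, each with two hydrogens. And N2? It is bonded to three carbons: C7, C8 and a carbon of a benzene ring. That benzene ring carries a trifluoromethyl group para to N2, and you will find no labelled atom in the ring or in the group.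

Now, what has to go? C5-C7 breaks, and C8-N2 breaks. Look at those two bonds in the drawing: they share no atom. What happens to the other two sides of the ring? C5-C8 rises to a double bond, and N2-C7 rises to a double bond. Is a bond made between atoms that were apart in the reactant? The drawing says no: each of the four bonds that change already joins its two atoms in the ring, so all four ring bonds take part.

What stands on the right, then? There are two molecules. C5 and C8 make up ethene, `C=C`, two methylene ends joined by the new double bond. In the isocyanate `O=[C:7]=[N:2]c1ccc(C(F)(F)F)cc1`, C7 bears two double bonds, one to the oxygen and one to N2, and the benzene ring is the other neighbour of N2.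

B3LYP-D3(BJ)/def2-SVP, gas phase, for energies, geometries and harmonic frequencies alike; in this class one molecule passes through the saddle point, and both barriers count from the reactant at its lowest located minimum. Vibrations keep half a quantum each even at absolute zero: the zero-point energy; its change on the way to the saddle point goes into the barrier. A correction of -3.4 kcal/mol leads from 58.2 kcal/mol in electronic energy to 54.8 kcal/mol with zero-point energy. Over 43 counted reactions of the class: a median of -3.3 kcal/mol, -3.5 kcal/mol to -2.5 kcal/mol for four in five. Taking 3.3 kcal/mol off the electronic barrier of each of these reactions gave the one with zero-point energy to within 0.8 kcal/mol in at least four cases in five: the margin to keep. What the median correction gives here, 54.9 kcal/mol, misses the computed 54.8 kcal/mol by 0.1 kcal/mol: inside the margin.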